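`[H]/[O+:1]=[C-:8]/[C:4]1(N)C(=O)O[CH2:7]1`

The bond to make, C7-C8, and the bond to break, C7-C4, both stand in `[H]/[O+:1]=[C-:8]/[C:4]1(N)C(=O)O[CH2:7]1>>N[C:4]1=[C:8]([OH:1])[CH2:7]OC1=O`. A carbon-carbon bond forms, a carbon-carbon bond breaks, a carbon-carbon single bond becomes a double bond and a carbon-oxygen double bond becomes a single bond: this step and the other members of its class, steps that start from one molecule, taken from a public data set and computed anew, share this pattern of bonds. For the class it counts which bonds change and which of them share an atom, nothing else in the molecule; no member has more than 10 non-hydrogen atoms. The reactant is a four-membered lactone whose ring runs through C4, the carbonyl carbon, the ring oxygen and C7. C4 carries four non-hydrogen neighbours: the amino group, the carbonyl carbon, C7 and C8. C7 is the methylene carbon of that ring. C8 stands outside the ring, bonded to C4 and to O1; it bears no hydrogen and a formal negative charge. O1 bears one hydrogen and a formal positive charge, and it is drawn with a double bond to C8. C7-C8 forms and C7-C4 breaks in the same step, which takes the methylene carbon off C4 and onto the neighbouring C8. C8-O1 drops to a single bond, and C8-C4 rises to a double bond. At the saddle point C4, C7 and C8 form a three-membered ring, and O1 lies outside it. The product is a five-membered lactone with C8 in the ring and a neutral hydroxyl group on C8, and the amino group on C4 now stands on a ring double bond. Both barriers count from the minimum at the reactant end of the path, at B3LYP-D3(BJ)/def2-SVP in the gas phase, with geometries and harmonic frequencies of that level; in this class one molecule passes through the saddle point. At absolute zero the vibrations still hold energy, the zero-point energy; its change up to the saddle point corrects the electronic barrier. For this step the calculation gives 10.0 kcal/mol in electronic energy and 9.0 kcal/mol with zero-point energy: its correction is -1.0 kcal/mol. The class is counted over 46 steps: their median correction is -1.1 kcal/mol, and four in five of them fall between -1.9 kcal/mol and -0.7 kcal/mol; the step told here lies inside that range. The rule to carry over: electronic barrier less 1.1 kcal/mol gives the barrier with zero-point energy, within 0.8 kcal/mol for at least four in five counted steps. Here: 10.0 kcal/mol less 1.1 kcal/mol leaves 8.9 kcal/mol, against 9.0 kcal/mol computed: 0.1 kcal/mol apart, inside the margin.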